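How high is the barrier for this acyl move, and which of the numbers I see quoted is the barrier?

Let us take it slowly, and start with the drawing: `C[C:4](=[O:6])/[CH:9]=[CH:8]\[O:1][C:2](=O)c1ccc(C#N)cc1>>C/[C:4]([O:6][C:2](=O)c1ccc(C#N)cc1)=[CH:9]/[CH:8]=[O:1]`. On the left, O1 sits on C8 and carries the acyl carbon C2, part of a benzoyl unit whose ring bears a cyano group. C8 is joined to C9, C9 to C4, and C4 holds a methyl group and the ketone oxygen O6. On the right, the same acyl group sits on O6, and C8 is an aldehyde carbon bearing O1. O6-C2 forms and O1-C2 breaks. C4-C9 and C8-O1 each rise to a double bond, while O6-C4 and C9-C8 each drop to a single bond.

As drawn, from left to right, this step is a 1,5-shift of an acyl group between the two oxygens of an enol ester of a 1,3-dicarbonyl compound.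

From the structures one would expect the lone pair of O6 to attack C2 while O1-C2 lengthens. The forecaster assumed a concerted step with bond making and breaking at one tetrahedral-like carbon. The forecaster reasoned that the cyano group should make C2 more electrophilic and, mistakenly, that it should make O1 a better leaving group, when in fact it stays with C2 and is not on the fragment that leaves through O1. The forecaster judged that the barrier should be moderate. For the overall energy, the forecaster reasoned that the product should gain from a trisubstituted alkene and, mistakenly, from extended conjugation, though the conjugated system is the same length in reactant and product. The forecaster thought that turning a ketone into an aldehyde should work the other way. The forecaster concluded that the product should end slightly lower in energy.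

Now to the calculation, where one saddle point carries several numbers. Energies are given in electronic energy at ωB97M-V/def2-TZVP//B3LYP-D3(BJ)/def2-SVP in the gas phase, unless something else is named, and a barrier is counted from the reactant at its lowest located minimum.

We begin with the bare electronic energy, where the calculation finds a barrier in electronic energy above the reactant at its lowest located minimum at ωB97M-V/def2-TZVP//B3LYP-D3(BJ)/def2-SVP in the gas phase that comes to 19.3 kcal/mol. The blind forecast of 28.0 kcal/mol for the barrier in electronic energy above the reactant at its lowest located minimum at ωB97M-V/def2-TZVP//B3LYP-D3(BJ)/def2-SVP in the gas phase came out 8.7 kcal/mol too high.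

Next on the ladder stands a barrier in electronic energy with zero-point energy above the reactant at its lowest located minimum at ωB97M-V/def2-TZVP//B3LYP-D3(BJ)/def2-SVP in the gas phase that comes to 18.3 kcal/mol. Enthalpy is the following rung, with a barrier in enthalpy above the reactant at its lowest located minimum at ωB97M-V/def2-TZVP//B3LYP-D3(BJ)/def2-SVP in the gas phase that comes to 17.9 kcal/mol. Going from electronic energy to enthalpy at B3LYP-D3(BJ)/def2-SVP in the gas phase lowers the barrier, counted from the reactant at its lowest located minimum, by 1.4 kcal/mol.

The free energy of activation is the difference in free energy between the saddle point and the reactant, the quantity that enters a rate. Its harmonic form comes to the table as a barrier in free energy (harmonic, 1 atm) above the reactant at its lowest located minimum at ωB97M-V/def2-TZVP//B3LYP-D3(BJ)/def2-SVP in the gas phase that comes to 19.2 kcal/mol. Treating the low modes separately yields a barrier in free energy (low modes after Grimme, 1 atm) above the reactant at its lowest located minimum at ωB97M-V/def2-TZVP//B3LYP-D3(BJ)/def2-SVP in the gas phase that comes to 19.0 kcal/mol. The standard state is the last choice, and the harmonic route there reaches a barrier in free energy (harmonic, 1 M) above the reactant at its lowest located minimum at ωB97M-V/def2-TZVP//B3LYP-D3(BJ)/def2-SVP in the gas phase that comes to 19.2 kcal/mol. The low-mode route at that standard state stands at a barrier in free energy (low modes after Grimme, 1 M) above the reactant at its lowest located minimum at ωB97M-V/def2-TZVP//B3LYP-D3(BJ)/def2-SVP in the gas phase that comes to 19.0 kcal/mol.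

That leaves where the step leads. The path closes with a reaction energy in electronic energy between the minima at the two ends of the path at ωB97M-V/def2-TZVP//B3LYP-D3(BJ)/def2-SVP in the gas phase that comes to 0.5 kcal/mol. The geometry level shows a reaction energy in electronic energy between the minima at the two ends of the path at B3LYP-D3(BJ)/def2-SVP in the gas phase that comes to -0.3 kcal/mol. Separation yields a reaction energy in electronic energy between the separate, relaxed molecules of the two sides at ωB97M-V/def2-TZVP//B3LYP-D3(BJ)/def2-SVP in the gas phase that comes to 5.4 kcal/mol. The blind forecast of -2.0 kcal/mol for the reaction energy in electronic energy between the separate, relaxed molecules of the two sides at ωB97M-V/def2-TZVP//B3LYP-D3(BJ)/def2-SVP in the gas phase came out 7.4 kcal/mol too low.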